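As drawn, `c1ccc(OC)c(c1-c1c(Br)[c:5](nc(N)n1)[O-:9])OC.[Br:6][CH2:8]C=C>>O(c1cccc(c1OC)-c1nc(n[c:5]([O:9][CH2:8]C=C)c1Br)N)C.[Br-:6]` places a formal negative charge on O9, which sits on the ring carbon C5 of the substrate. The neighbours of C5 in that ring are a nitrogen and the carbon that bears bromine. The central ring of the substrate has six atoms, two of them nitrogen, and it also carries an amino group and a dimethoxyphenyl group. In the allyl bromide, C8 is a methylene carbon that bears Br6 and stands next to the carbon-carbon double bond. Between the two sides of the drawing, O9-C8 forms and C8-Br6 breaks. In the product, O9 links C5 to C8, and Br6 stands alone as bromide.

The drawing shows a displacement of halide from an alkyl halide by an aryloxide.

How high is the barrier of this step? In which kind of energy is that height stated, and from what is it counted?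

The source of structures and energies is a neural network potential, OrbMol v2. For the discussion of this case, gas-phase electronic energy is meant, counted from the separated molecules, unless said otherwise. The calculation finds for this step a 2.4 kcal/mol barrier in electronic energy above the separated molecules. One initial conformer lies behind the barrier.

The next kind of energy brings in the vibrations. The treatment of low modes after Grimme gives each vibration an entropy between that of a harmonic oscillator and that of a free rotor, closer to the rotor the softer the vibration, while zero-point energy and enthalpy stay harmonic. With this treatment, the step has a 15.7 kcal/mol barrier in free energy (298 K, 1 atm, Grimme's treatment of low modes) above the separate molecules. Free energy instead of electronic energy raises the barrier from the isolated molecules by 13.3 kcal/mol.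

A second zero is open to two partners: the minimum that they form with each other. On that zero, the same saddle point stands at a 14.8 kcal/mol barrier in electronic energy above the two partners' complex. Counting from the two partners' complex instead of the separated molecules adds 12.4 kcal/mol to the electronic barrier. The matching figure for this zero is a 15.7 kcal/mol barrier in free energy above the two partners' complex. The potential imitates ωB97M-V with def2-TZVPD.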